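Look with me at this reaction: `O=C(N(C[CH:1]=[CH2:9])c1n(-c2ccc(C)cc2)nc(C(F)(F)F)[c:5]1)Nc1cccc(Oc2c3c(ccc2)[nH]c(=O)[nH]3)c1>>n1(nc([c:5]2[C@@H:1]([CH2:9])CN(c12)C(Nc1cccc(Oc2cccc3[nH]c(=O)[nH]c32)c1)=O)C(F)(F)F)-c1ccc(cc1)C`. What sits around the reacting atoms? C5 is a carbon of the pyrazole ring, drawn as the radical centre. One ring neighbour of C5 bears the trifluoromethyl group, and the other bears a urea nitrogen. That nitrogen carries the allyl group, in which C1 is the inner alkene carbon and C9 the terminal methylene. Which bonds change? C1-C5 forms and C9-C1 drops to a single bond, and in the product the radical sits on C9.

The reaction is a five-membered ring closure by an aryl radical onto an allyl group.

What would you forecast from the structures alone? The forecaster reasoned that this very reactive radical trades a pi bond for a stronger sigma bond, and it expected an early transition state. The forecaster thought that the electron-poor ring and the trifluoromethyl group should lower the barrier slightly. The forecaster argued that the main penalty should be geometric. The wider exterior angles of the five-membered ring should turn the radical orbital away from the tether. The stiff urea nitrogen should add to that penalty, and freezing the allyl rotations should cost a little entropy. The forecaster concluded that these penalties should set the barrier, and it judged that they should pull the partners somewhat closer at the saddle point.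

How long is the new bond at the transition state? The computed structure shows C1-C5 measuring 2.26 Å at the saddle point, next to a C1-C5 distance of 1.52 Å at the product end of the path. The blind forecast of 2.22 Å for C1-C5 in the transition state lay 0.04 Å too short. And the alkene bond? Across the three structures you read a C9-C1 distance of 1.32 Å at the reactant end, a C9-C1 distance of 1.35 Å at the transition state and a C9-C1 distance of 1.48 Å in the path's last minimum.

How high is the climb? Numbers mean gas-phase free energy (Grimme's treatment of low modes, 1 atm and 298 K), measured from the path's first minimum. Behind structures and energies stands a neural network potential named OrbMol v2. The calculation gives a barrier of 4.0 kcal/mol. The blind guess of 9.0 kcal/mol for the barrier turned out 5.0 kcal/mol too high. For the step as a whole you get a reaction energy of -29.1 kcal/mol between the minima at either end. The path started from one starting conformer. The potential approximates ωB97M-V with def2-TZVPD.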